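A: We begin at the reactant end of the path, with the reaction as drawn: `Fc1ccccc1[C@@H:8]([CH:3]=[CH2:2])[O:9][C:1](C(F)(F)F)=[NH:5]>>Fc1ccccc1/[CH:8]=[CH:3]\[CH2:2][NH:5][C:1](C(F)(F)F)=[O:9]`. The step drawn here, read from left to right, is a [3,3]-sigmatropic rearrangement of an allylic imidate to an amide (the Overman type).

B: Read the left side for me. What is attached to C8?

A: C8 carries one hydrogen, the ortho-fluorophenyl ring, O9 and C3. C3 is double-bonded to the terminal carbon C2. O9 is joined to C1, which bears the trifluoromethyl group and a double bond to N5, and N5 carries one hydrogen.

B: And on the right side?

A: The fluorophenyl ring is still on C8, and C8 is now double-bonded to C3. C2 is a methylene group bonded to N5, and C1 has become the carbonyl carbon of an amide.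

B: So which bonds does the drawing change?

A: N5-C2 forms and O9-C8 breaks. C1-O9 rises to a double bond, C8-C3 rises to a double bond, N5-C1 drops to a single bond and C3-C2 drops to a single bond. At the transition state the calculation finds the six reacting atoms C1, O9, C8, C3, C2 and N5 in a ring, in a chair.

B: What are the conventions for the numbers?

A: Unless the sentence names something else, read every energy as electronic energy at B3LYP-D3(BJ)/def2-SVP in the gas phase and every barrier as measured from the minimum at the reactant end of the path. Also, bond orders are Wiberg bond orders in the IAO basis.

B: Do N5-C2 and O9-C8 change together, or one after the other?

A: Along the path O9-C8 changes before N5-C2. The path runs in one stage.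

B: Where does the transition state lie?

A: The transition state comes at 40% of the stretch of the path in which the bonds change. Look there at the pairs N5 with C2 and O9 with C8: 40% of the way along the stretch of the path in which the bonds change, the electronic energy at B3LYP-D3(BJ)/def2-SVP in the gas phase lies 30.3 kcal/mol above the minimum at the reactant end of the path; N5-C2 measures 2.38 Å (bond order 0.21), O9-C8 measures 2.03 Å (0.33).

B: Which of those two bonds has come further at that point?

A: At the transition state, O9-C8 is further along than N5-C2.

B: And how far have the two come by bond order?

A: The two forming and breaking bonds have made 42% of their change in bond order at the transition state, on average: by that measure (under 40% early, over 60% late) it is central; where it lies on the way, in per cent of the stretch, is another measure.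

B: How high is that saddle point?

A: The calculation gives a 30.3 kcal/mol barrier above the minimum at the reactant end of the path, in electronic energy at B3LYP-D3(BJ)/def2-SVP in the gas phase. Beside it stands a 37.8 kcal/mol barrier above the minimum at the reactant end of the path, in electronic energy at ωB97M-V/def2-TZVP//B3LYP-D3(BJ)/def2-SVP in the gas phase.

B: Now what of N5-C2 and O9-C8 further along the path?

A: 74% of the way along the stretch of the path in which the bonds change, the electronic energy at B3LYP-D3(BJ)/def2-SVP in the gas phase lies 19.8 kcal/mol above the minimum at the reactant end of the path; N5-C2 measures 1.92 Å (bond order 0.65), O9-C8 measures 2.35 Å (0.08). From the point at 74% of that stretch the energy has 43.5 kcal/mol yet to fall to the minimum at the product end of the path. The step has a -23.7 kcal/mol reaction energy between the minima at the two ends of the path, in electronic energy at B3LYP-D3(BJ)/def2-SVP in the gas phase.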